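Take the groups around the reacting atoms in the reaction as drawn, `[C-:9]#[O+:2].[H]/N=C1/C[NH:1]/[C:7]1=N/[H]>>[H]/N=C1/C[NH:1][C:9](=[O:2])/[C:7]1=N/[H]`. On the left, N1 is a ring nitrogen carrying one hydrogen, bonded to a methylene and to C7. C7 carries an imine group, and its other ring neighbour is a second imine carbon. That ring has four atoms. The partner is carbon monoxide, with C9 as its carbon and O2 as its oxygen. On the right, the ring has five atoms, and C9 stands between N1 and C7 with O2 as a carbonyl oxygen. So carbon monoxide has gone into the ring. Two bonds must form, C9-C7 and N1-C9, and N1-C7 breaks. In the drawing, C9-O2 is triple on the left and double on the right.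

A chemist weighing this ring expansion wants the height of the climb. How high is it? And how much does that number depend on the level used?

The saddle point and the minima on both sides were optimised at B3LYP-D3(BJ)/def2-SVP in gas phase, and at that saddle point C9, C7 and N1 form a three-membered ring with O2 outside it. Two other levels are single points on those structures. Energies are given in electronic energy at B3LYP-D3(BJ)/def2-SVP in the gas phase, unless something else is named, and a barrier is counted from the separated molecules.

The optimised structures give a 58.6 kcal/mol barrier in electronic energy above the separated molecules at B3LYP-D3(BJ)/def2-SVP in the gas phase. The first single point gives a 65.7 kcal/mol barrier in electronic energy above the separated molecules at M06-2X/def2-TZVP//B3LYP-D3(BJ)/def2-SVP in the gas phase. The second gives a 66.4 kcal/mol barrier in electronic energy above the separated molecules at ωB97M-V/def2-TZVP//B3LYP-D3(BJ)/def2-SVP in the gas phase.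

Now to the size of the gaps between levels. Going from B3LYP-D3(BJ)/def2-SVP to M06-2X/def2-TZVP//B3LYP-D3(BJ)/def2-SVP, in electronic energy in the gas phase, raises the barrier, counted from the separated molecules, by 7.1 kcal/mol. And for the second single point, going from B3LYP-D3(BJ)/def2-SVP to ωB97M-V/def2-TZVP//B3LYP-D3(BJ)/def2-SVP, in electronic energy in the gas phase, raises the barrier, counted from the separated molecules, by 7.7 kcal/mol.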